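What has to be known before anything else is what is drawn: `C/[N+:6]([CH2-:1])=[CH:5]/c1ccc(F)cc1.C[C:7]#[CH:4]>>C[N:6]1[CH2:1][C:7](C)=[CH:4][C@@H:5]1c1ccc(F)cc1`. The forecaster reasoned that the triple bond would bring no strong polarisation to lower the barrier. The step drawn here, read from left to right, is a 1,3-dipolar cycloaddition of an azomethine ylide to an alkyne. Partner A is `[CH2-:1]/[N+:6](C)=[CH:5]\c1ccc(F)cc1`, which bears C1, C5 and N6, and partner B is `[CH:4]#[C:7]C`, which bears C4 and C7.

What can be read off the structures? N6 carries a methyl group and stands between C1, a methylene end, and C5, which bears the fluorophenyl group. C7 bears the methyl group of the alkyne, and C4 is its terminal carbon. Two bonds form, C5-C4 and C1-C7, and a five-membered ring closes through N6.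

The forecaster reasoned that the fluorophenyl group would favour the bond from C5 to the terminal carbon C4. It reasoned that the methyl group on C7 should make that carbon less electrophilic. C5-C4 was expected to be the shorter forming bond and C1-C7 the longer one. The forecaster argued that an aryl-stabilised ylide and a plain alkyne should give a barrier above that of an ylide meeting an electron-poor alkyne. It argued that the strongly exothermic ring closure should restrain that barrier. The forecaster judged that bond distances of that size and that exothermicity should place the transition state in the centre of the path.

None of this can be tested until the saddle point is in hand. Does one saddle point connect the two sides, or does the path stop on the way? The transition state carries a single imaginary frequency of 370i cm-1, and the path has a single stage.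

Two lengths have to be known next, one for each forming bond. For the bond between C5 and C4 the calculation places a C5-C4 distance of 1.51 Å at the product end of the path and a C5-C4 distance of 2.46 Å at the transition state. The forecast of 2.20 Å for C5-C4 came out 0.26 Å too short. The optimised geometry then holds a C1-C7 distance of 1.51 Å at the product end of the path and a C1-C7 distance of 2.40 Å at the transition state. The forecast of 2.32 Å for C1-C7 came out 0.08 Å too short, which counts as a hit. Set side by side, C5-C4 at the transition state, 2.46 Å, is longer than C1-C7, 2.40 Å. The forecast that C5-C4 would be the shorter forming bond does not hold.

Do the two bonds carry the same share of the motion across the saddle point? C5-C4 makes up 38% of the stretching of the two forming bonds in the imaginary mode, and C1-C7 makes up 62% of the stretching of the two forming bonds in the imaginary mode.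

And how much bond is there at that point? By bond order is meant the Wiberg bond order in the IAO basis, by charge the IAO charge, at B3LYP-D3(BJ)/def2-SVP. The computed structure has a C5-C4 bond order of 0.21 at the transition state and a C1-C7 bond order of 0.24. Beside them stand a C5-N6 bond order of 1.28, a C4-C7 bond order of 2.61 and a C1-N6 bond order of 1.33.

How far along the way do those values lie? C5-C4 has made 21% of its change in bond order, and C1-C7 has made 23% of its change in bond order. The two forming bonds have made 22% of their change in bond order on average. The blind forecast that the transition state would be central does not hold: the transition state is early. At the transition state, C1-C7 and C5-C4 are about equally far along.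

Does any charge pass from one molecule to the other by then? Partner A has given up 0.11 e of charge at the transition state, and partner B has taken up 0.11 e of charge at the transition state.

Which frontier pair stands closer, the filled level of one partner against the empty level of the other? Partner A offers the HOMO of partner A at -4.4 eV at B3LYP-D3(BJ)/def2-SVP and the LUMO of partner A at -1.0 eV at B3LYP-D3(BJ)/def2-SVP. Partner B offers the HOMO of partner B at -7.3 eV at B3LYP-D3(BJ)/def2-SVP and the LUMO of partner B at 1.3 eV at B3LYP-D3(BJ)/def2-SVP. The gap from the HOMO of partner B to the LUMO of partner A at B3LYP-D3(BJ)/def2-SVP, 6.3 eV, is larger than the gap from the HOMO of partner A to the LUMO of partner B at B3LYP-D3(BJ)/def2-SVP, 5.7 eV.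

That leaves what the structures alone could never settle, the energy. Here the level is ωB97M-V/def2-TZVP//B3LYP-D3(BJ)/def2-SVP in the gas phase, energies are told in electronic energy and a barrier is measured from the separated molecules, save where something else is named. Across the whole step the calculation gives a reaction energy that comes to -85.0 kcal/mol between the separate, relaxed molecules of the two sides, in electronic energy at ωB97M-V/def2-TZVP//B3LYP-D3(BJ)/def2-SVP in the gas phase. The climb comes out as a 3.9 kcal/mol barrier above the separated molecules, in electronic energy at ωB97M-V/def2-TZVP//B3LYP-D3(BJ)/def2-SVP in the gas phase. The blind forecast of 19.0 kcal/mol for the barrier in electronic energy above the separated molecules at ωB97M-V/def2-TZVP//B3LYP-D3(BJ)/def2-SVP in the gas phase came out 15.1 kcal/mol too high.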